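I start from the drawing, `c1ccc([NH2+:5][BH3-:9])cc1.C[N:8]=[CH2:2]>>c1ccc([NH:5][BH2:9])cc1.C[NH:8][CH3:2]`, and look at what sits on each reacting atom. N5 carries a phenyl ring, H5 and the boron B9, and it bears the formal plus charge. B9 carries H9 and two further hydrogens, and it bears the formal minus charge. Across from them, N8 carries a methyl group and is double-bonded to C2, a methylene end. The step drawn here, read from left to right, is a transfer of two hydrogens from an amine borane to an imine.

Now I count the changes. H5 leaves N5 for N8, and H9 leaves B9 for C2. H5-N8 and H9-C2 form; H5-N5 and B9-H9 break. C2-N8 drops to a single bond. On the right, N5 still holds B9 and the phenyl ring.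

That gives me my questions. How high is the barrier to this transfer? How far does that number differ from level to level?

I fix the structures next. The saddle point and the minima on both sides were optimised at B3LYP-D3(BJ)/def2-SVP. Every other level is a single point on those structures. The setting, unless another is named: electronic energy, B3LYP-D3(BJ)/def2-SVP, the gas phase, with a barrier measured from the separated molecules.

I begin at the geometry's own level, where the calculation gives a 2.3 kcal/mol barrier at B3LYP-D3(BJ)/def2-SVP in the gas phase, in electronic energy, above the separated molecules. Now I change only the basis set. That single point carries a 5.1 kcal/mol barrier at B3LYP-D3(BJ)/6-31G(d)//B3LYP-D3(BJ)/def2-SVP in the gas phase, in electronic energy, above the separated molecules. Then I change functional and basis set both. This single point carries a 9.2 kcal/mol barrier at ωB97X-D/def2-TZVP//B3LYP-D3(BJ)/def2-SVP in the gas phase, in electronic energy, above the separated molecules.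

Now the reaction energy, in the same order. The geometry's own level assigns the step a reaction energy of -35.0 kcal/mol at B3LYP-D3(BJ)/def2-SVP in the gas phase, in electronic energy, between the separate, relaxed molecules of the two sides. With the basis set changed, the step has a reaction energy of -33.5 kcal/mol at B3LYP-D3(BJ)/6-31G(d)//B3LYP-D3(BJ)/def2-SVP in the gas phase, in electronic energy, between the separate, relaxed molecules of the two sides. With both changed, the step has a reaction energy of -34.5 kcal/mol at ωB97X-D/def2-TZVP//B3LYP-D3(BJ)/def2-SVP in the gas phase, in electronic energy, between the separate, relaxed molecules of the two sides.

One question is left: how far does each single-point barrier stand from the barrier I began with? I keep the order. From B3LYP-D3(BJ)/def2-SVP to B3LYP-D3(BJ)/6-31G(d)//B3LYP-D3(BJ)/def2-SVP the barrier, counted from the separated molecules, rises by 2.8 kcal/mol; both barriers are in electronic energy in the gas phase. Now the other single point. From B3LYP-D3(BJ)/def2-SVP to ωB97X-D/def2-TZVP//B3LYP-D3(BJ)/def2-SVP the barrier, counted from the separated molecules, rises by 6.9 kcal/mol; both barriers are in electronic energy in the gas phase.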